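I write the step down before anything else: `C[C:4](C)([C:5](=[O:7])[O-:1])[C:6](C(F)(F)F)=[O:9]>>C[C:4](C)=[C:6](C(F)(F)F)[O-:9].[C:5](=[O:7])=[O:1]`. The forecaster reasoned at the first look that the electron pair of C5-C4 would not be left behind on C4 as a carbanion. The step drawn here, read from left to right, is a loss of carbon dioxide from a beta-keto carboxylate.

I read the drawing next. C4 carries two methyl groups, the carboxylate carbon C5 and the ketone carbon C6. C6 carries the trifluoromethyl group and O9. On the right of the arrow, C4 and C6 are joined by a double bond and O9 bears the negative charge. C5 has left with O1 and O7 as carbon dioxide, and O1-C5 has gone from a single to a double bond. C5-C4 is the one bond drawn as breaking.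

Now I follow the forecaster step by step. It reasoned that the electron pair would flow into C4-C6 as that bond shortened. The forecaster reasoned that C6-O9 would lengthen and that O9 would take up the negative charge. The trifluoromethyl group on C6 should make O9 a very comfortable place for that charge. The two methyl groups on C4 should help as well, since they would end up on the new double bond and stabilise it. Carbon dioxide should be a good, neutral departure. The forecaster guessed a value for the barrier from these effects. At the saddle point, C5-C4 should be stretched past a normal single bond and still not be severed. C4-C6 should be partly double by then. The forecaster reasoned that bond breaking and the shift of charge onto O9 would happen together, and that neither end of the path should dominate. So the transition state should sit in the middle of the path.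

I turn to the calculation now, one question at a time. Unless the sentence names something else, read every energy as electronic energy with zero-point energy at ωB97X-D/def2-TZVP on geometries from B3LYP-D3(BJ)/ma-def2-SVP (with p functions on hydrogen) in a conductor-like polarizable continuum model of water and every barrier as measured from the minimum at the reactant end of the path; the geometries were optimised in that medium too.

How high is the climb? The computed step needs a 15.6 kcal/mol barrier above the minimum at the reactant end of the path, in electronic energy with zero-point energy at ωB97X-D/def2-TZVP//B3LYP-D3(BJ)/ma-def2-SVP (with p functions on hydrogen) in a conductor-like polarizable continuum model of water. The blind forecast of 21.0 kcal/mol for the barrier in electronic energy with zero-point energy above the minimum at the reactant end of the path at ωB97X-D/def2-TZVP//B3LYP-D3(BJ)/ma-def2-SVP (with p functions on hydrogen) in a conductor-like polarizable continuum model of water was 5.4 kcal/mol too high. For the whole step, from one end to the other, the calculation has a 10.5 kcal/mol reaction energy between the minima at the two ends of the path, in electronic energy with zero-point energy at ωB97X-D/def2-TZVP//B3LYP-D3(BJ)/ma-def2-SVP (with p functions on hydrogen) in a conductor-like polarizable continuum model of water.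

Now I go to the bond that breaks. The optimised structures have C5-C4 at 1.57 Å at the reactant end of the path and C5-C4 at 2.44 Å at the transition state. The forecast of 2.10 Å for C5-C4 was 0.34 Å too short.

Next I need a yardstick for the atoms and bonds themselves. By bond order is meant the Wiberg bond order in the IAO basis, by charge the IAO charge, at B3LYP-D3(BJ)/ma-def2-SVP (with p functions on hydrogen).

I check the two carbons of the breaking bond. For the carboxylate carbon I write down C5 with a charge of 0.52 e at the reactant end of the path and C5 with a charge of 0.63 e at the transition state. For its neighbour I write down C4 with a charge of -0.07 e at the reactant end of the path and C4 with a charge of -0.14 e at the transition state.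

Then the bonds, all at the saddle point. The breaking bond carries a C5-C4 bond order of 0.17. C5-C4 stands at 82% of its change in bond order. Along the other side of C4, I find a C4-C6 bond order of 1.43 and a C6-O9 bond order of 1.42. Around C5, I find an O1-C5 bond order of 1.82 and a C5-O7 bond order of 1.81.

That leaves the position of the saddle point on the path: the blind forecast that the transition state would be central does not hold: the saddle point is late.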